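In `C=[C:7](NN)[O:5][CH2:9][NH:1]C>>[O:5]=[CH2:9].C=[C:7](NN)[NH:1]C` the reacting carbon C7 is an alkene carbon with a terminal methylene group and a hydrazine group on it, and the reacting nitrogen N1 carries a methyl group and one hydrogen. The bonds that change in this step: a carbon-nitrogen bond forms, a carbon-nitrogen bond breaks, a carbon-oxygen bond breaks and a carbon-oxygen single bond becomes a double bond; the members of its class, steps that start from one molecule, drawn from two public data sets and recomputed here, share this pattern. In the steps of one class the same bonds change and the same ones share an atom; the members have at most 10 non-hydrogen atoms.

The starting molecule `C=[C:7](NN)[O:5][CH2:9][NH:1]C` is an open chain with no ring in it, and nothing on the drawing carries a formal charge. The hydrazine group is a chain of two nitrogens, the inner one bonded to C7 and the outer one ending the chain. Oxygen O5 links the alkene carbon C7 to the methylene carbon C9, and C9 is bonded in turn to the amine nitrogen N1. C9 has an ether oxygen on one side, an amine nitrogen on the other, and two hydrogens. C7 and N1 are unbonded in the reactant, with two atoms, O5 and C9, between them. In the step, C7-O5 breaks, C9-N1 breaks, N1-C7 forms as the new bond, and C9-O5 rises to a double bond. At the saddle point N1, C7, O5 and C9 make up a ring of four atoms. O5 and C9 leave as formaldehyde, `C=O`. In the other product, `C=[C:7]([NH:1]C)NN`, C7 now bears N1 beside the hydrazine group.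

Gas phase, electronic energies, barriers from the minimum at the reactant end of the path; the geometries come from B3LYP-D3(BJ)/def2-SVP. This step's barrier reads 58.3 kcal/mol at B3LYP-D3(BJ)/def2-SVP and 56.9 kcal/mol at ωB97M-V/def2-TZVP, a move by -1.4 kcal/mol. Of its class 128 steps are computed alike: for them that move has a median of +1.0 kcal/mol, and eight of ten lie between -1.4 kcal/mol and +4.9 kcal/mol: this step lies at the lower edge of that span. The class's median move, +1.0 kcal/mol, is smaller than the allowance, so it is the allowance that counts; for a next step of this class computed alike, add the class's median to its barrier at B3LYP-D3(BJ)/def2-SVP and allow 3.9 kcal/mol either way for the barrier at ωB97M-V/def2-TZVP: eight of ten or more of the counted steps lay inside. If nothing is added, this step's barrier at B3LYP-D3(BJ)/def2-SVP is 1.4 kcal/mol off the one at ωB97M-V/def2-TZVP; with the median added the sum reads 59.3 kcal/mol and misses by 2.4 kcal/mol: within the allowance; on this step the median added makes the miss larger, not smaller. The 128 steps counted include this step.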